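I start with what is drawn, atom by atom. One partner is the azomethine ylide `C/[N+:8]([CH2-:5])=[CH:9]/C`. N8 sits in the middle of it and carries a methyl group. N8 also bears the formal positive charge. C5 is a bare methylene end with the formal negative charge. C9 is the other end, and it carries one methyl group and one hydrogen. N8 and C9 share a double bond as drawn. The other partner is the alkyne `CC[C:3]#[C:1]C`. Its triple bond joins C1 and C3. C1 carries a methyl group. C3 carries an ethyl group. So neither carbon of the triple bond is bare, and the two groups differ by one carbon.

Now the fork. Each end of the ylide needs a carbon of the triple bond. There are two ways to pair them. I write path 2 down: `C/[N+:8]([CH2-:5])=[CH:9]/C.CC[C:3]#[C:1]C>>CC[C:3]1=[C:1](C)[CH2:5][N:8](C)[C@@H:9]1C`. On this path C9-C3 forms and C5-C1 forms. Next, path 1: `C/[N+:8]([CH2-:5])=[CH:9]/C.CC[C:3]#[C:1]C>>CC[C:3]1=[C:1](C)[C@@H:9](C)[N:8](C)[CH2:5]1`. On this path C9-C1 forms and C5-C3 forms. Each path makes two new bonds, and each product is a five-membered ring holding N8. On each path C9-N8 drops to a single bond, and C1-C3 drops to a double bond. The starting structures are common to both paths. The pairing is what differs.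

What would one expect from these structures alone? The forecaster reasoned that methyl and ethyl would act alike as weak alkyl donors. It thought that C1 and C3 would therefore offer no polar preference. The forecaster judged that C9 would be the harder end of the ylide to approach, with its methyl group and the methylated N8 next to it. On path 2 that end would have to meet the ethyl-bearing C3. The ethyl group should have to twist clear of the methyl groups on C9 and N8. The forecaster argued that this would cost a little more than the pairing on path 1. The forecaster expected that path 1 would have the lower barrier.

Unless something else is named, an energy here is an electronic energy at ωB97M-V/def2-TZVP on geometries from B3LYP-D3(BJ)/def2-SVP in the gas phase and a barrier is counted from the separated molecules. The blind forecast that path 1 would have the lower barrier does not hold: the barrier in electronic energy above the separated molecules at ωB97M-V/def2-TZVP//B3LYP-D3(BJ)/def2-SVP in the gas phase on path 1, 4.9 kcal/mol, and that on path 2, 4.9 kcal/mol, are about the same.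

I still want to see the saddle points. At each transition state the reacting atoms form a ring of five atoms. I go through path 2 now. Its saddle point has lengths of 2.45 Å for C9-C3 and 2.47 Å for C5-C1 at the transition state of path 2. How far have these two bonds come? By bond order is meant the Wiberg bond order in the IAO basis, at B3LYP-D3(BJ)/def2-SVP. C9-C3 has made 22% of its change in bond order at the transition state of path 2, and C5-C1 has made 22% of its change in bond order.

Now path 1. Its saddle point has lengths of 2.47 Å for C9-C1 and 2.45 Å for C5-C3 at the transition state of path 1. I ask my question again here. C9-C1 has made 21% of its change in bond order, and C5-C3 has made 22% of its change in bond order.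

I commit to the comparison now. What separates the two barriers? The barrier in electronic energy above the separated molecules at ωB97M-V/def2-TZVP//B3LYP-D3(BJ)/def2-SVP in the gas phase of path 2 and that of path 1 lie 0.0 kcal/mol apart, which counts as about the same. Path 2 and path 1 lie too close to name a winner.

Next I place these saddle points along the way from reactants to product. The transition state is early in both paths. Within each path I compare the two forming bonds. C5-C1 and C9-C3 are about equally far along at the transition state of path 2. At the transition state of path 1, C5-C3 and C9-C1 are about equally far along. Now the two lengths within path 2. C9-C3 at the transition state of path 2, 2.45 Å, and C5-C1, 2.47 Å, are about the same. Now the two lengths within path 1. C9-C1 at the transition state of path 1, 2.47 Å, and C5-C3, 2.45 Å, are about the same.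

Then the products. The reaction energy in electronic energy between the separate, relaxed molecules of the two sides at ωB97M-V/def2-TZVP//B3LYP-D3(BJ)/def2-SVP in the gas phase on path 1, -83.0 kcal/mol, and that on path 2, -83.2 kcal/mol, are about the same. One last look at the two barriers. The barrier in electronic energy above the separated molecules at B3LYP-D3(BJ)/def2-SVP in the gas phase on path 1, 2.1 kcal/mol, and that on path 2, 2.1 kcal/mol, are about the same.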